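Bonds to make and bonds to break, called by their atom labels, start from this drawing: `CC(=O)[CH:1]=[N+:2]=[N-:3].c1coc([C:7]#[N:4])n1>>CC(=O)[C@@H:1]1[N:2]=[N:3][N:4]=[C:7]1c1ncco1`. As drawn, from left to right, this step is a 1,3-dipolar cycloaddition of a diazo compound to a nitrile.

Two bonds form, C1-C7 and N3-N4, and no pair of atoms bonded on the left comes apart on the right. The diazo compound is a diazo ketone: C1 carries one hydrogen and an acetyl group, and the chain of C1, N2 and N3 has a formal plus charge on N2 and a formal minus charge on N3. The nitrile carries its cyano group on an oxazole ring, at the ring carbon between the ring oxygen and the ring nitrogen; C7 is the cyano carbon and N4 the cyano nitrogen. The right side is one molecule with no formal charges, built on a new ring of five atoms that runs C1, N2, N3, N4, C7 and back to C1, with three nitrogens in a row. C1-N2 drops to a single bond. C7-N4, triple on the left, is double on the right, and C7 bears the oxazole ring. C1 has four different neighbours in the product: its hydrogen, the acetyl carbon, N2 and C7.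

The energies are electronic, in the gas phase; each reaction energy is taken between the separate, relaxed molecules of the two sides; both levels are run on one set of geometries, from B3LYP-D3(BJ)/def2-SVP. For this step the calculation gives a reaction energy of -8.9 kcal/mol at B3LYP-D3(BJ)/def2-SVP and of -12.5 kcal/mol at ωB97M-V/def2-TZVP: a shift of -3.6 kcal/mol. In this class, with 63 steps counted, the median shift is -2.8 kcal/mol, with eight of ten between -4.2 kcal/mol and -0.4 kcal/mol; among those counted, this step lies inside that span. For a further step in this class, the reaction energy at ωB97M-V/def2-TZVP is estimated as the one at B3LYP-D3(BJ)/def2-SVP less 2.8 kcal/mol, allowing 2.4 kcal/mol, as far as that span reaches from the median; the margin is on the shift between the two levels alone, not on how accurate either level is. Applied to this step, the rule turns -8.9 kcal/mol into -11.7 kcal/mol (less 2.8 kcal/mol); the value computed at ωB97M-V/def2-TZVP is -12.5 kcal/mol; the two values lie 0.8 kcal/mol apart, inside the margin.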